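`C=C/[CH:7]=[N+:9](\C)[CH2-:2].COC(=O)OC[C:5]#[CH:8]`

The ring I care about here has five atoms, C7, N9 and C2 from one partner and C5 and C8 from the other, in the reaction as drawn: `C=C/[CH:7]=[N+:9](\C)[CH2-:2].COC(=O)OC[C:5]#[CH:8]>>C=C[C@@H:7]1[N:9](C)[CH2:2][CH:8]=[C:5]1COC(=O)OC`. As drawn, from left to right, this step is a 1,3-dipolar cycloaddition of an azomethine ylide to an alkyne.

Start with the ylide, `C=C/[CH:7]=[N+:9](\C)[CH2-:2]`. Its three ring atoms are joined in a chain. C7 is tied to N9 by a double bond, N9 carries the positive charge and a methyl group, and C2 is a methylene end with the negative charge. C7 also carries a vinyl group, and that group stands intact on the right-hand side of the drawing.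

The alkyne, `COC(=O)OC[C:5]#[CH:8]`, brings the other two atoms. C5 and C8 are the two ends of the triple bond. C8 is the terminal carbon with its hydrogen, and C5 carries a methylene linked through oxygen to the methyl carbonate group. That group also comes through unchanged.

Now match the ends. In the drawn product, `C=C[C@@H:7]1[N:9](C)[CH2:2][CH:8]=[C:5]1COC(=O)OC`, C7 is bonded to C5 and C2 to C8, so two bonds form and the five atoms close into a ring. C7-N9 drops to a single bond, and C5-C8 is drawn triple on the left and double on the right. The formal charges on N9 and C2 are gone from the drawing. The carbonate side chain ends up on C5, beside C7, and C8 keeps its hydrogen, beside C2. C7 now carries four different groups.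

The drawing gives me the bonds and stops there. The rest needs the calculation. To read its numbers: unless the sentence names something else, read every energy as electronic energy at B3LYP-D3(BJ)/def2-SVP in the gas phase and every barrier as measured from the complex of the two partners. Charges are IAO charges and bond orders are Wiberg bond orders in the IAO basis.

Where along the path does the transition state lie? The transition state is reached at 25% of the stretch of the path in which the bonds change. Take C7-C5 and C2-C8 at this point: 25% into the stretch of the path in which the bonds change, the electronic energy at B3LYP-D3(BJ)/def2-SVP in the gas phase stands at 4.7 kcal/mol above the complex of the two partners; C7-C5 is 2.64 Å long (bond order 0.16), C2-C8 is 2.35 Å long (0.25).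

How high is the barrier? The calculation finds a barrier that comes to 4.7 kcal/mol above the complex of the two partners, in electronic energy at B3LYP-D3(BJ)/def2-SVP in the gas phase. Alongside it stands a barrier that comes to 5.6 kcal/mol above the complex of the two partners, in electronic energy at ωB97M-V/def2-TZVP//B3LYP-D3(BJ)/def2-SVP in the gas phase.

Is this transition state early or late? Early or late is judged here by the bond orders: on average the two forming bonds have come 19% of their way at the transition state (early under 40%, late over 60%), which makes it early; the place on the way, in per cent of the stretch, is a second measure. The path has a single stage.

Now C7-C5 and C2-C8 near the close of the stretch: how far have they come? 98% into the stretch of the path in which the bonds change, the electronic energy at B3LYP-D3(BJ)/def2-SVP in the gas phase stands at 53.6 kcal/mol below the complex of the two partners; C7-C5 is 1.66 Å long (bond order 0.90), C2-C8 is 1.54 Å long (0.99). From the point at 98% of that stretch the energy has 15.1 kcal/mol yet to fall to the minimum at the product end of the path. The step has a reaction energy that comes to -68.7 kcal/mol between the minima at the two ends of the path, in electronic energy at B3LYP-D3(BJ)/def2-SVP in the gas phase.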